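`C/[N:6]=[N+:7](\C)[N-:5]c1cccc(F)c1.Br[C:9]#[CH:4]`

Which bonds have to be made and broken between N6, N5, C4 and C9 can be read from the reaction as drawn: `C/[N:6]=[N+:7](\C)[N-:5]c1cccc(F)c1.Br[C:9]#[CH:4]>>C[N:6]1[N:7](C)[N:5](c2cccc(F)c2)[C:9](Br)=[CH:4]1`. As drawn, from left to right, this step is a 1,3-dipolar cycloaddition of an azimine to an alkyne.

Two bonds have to be made, N6-C4 and N5-C9, and nothing is drawn as breaking outright; the other drawn changes are losses of bond order. The azimine `C/[N:6]=[N+:7](\C)[N-:5]c1cccc(F)c1` is an open chain of three nitrogens. N6 stands at one end of the chain, carries a methyl group and is double-bonded to the middle nitrogen, N7. N7 carries the second methyl group and a formal plus charge. N5, at the other end, carries the formal minus charge and a phenyl ring with fluorine at the meta position. A single bond joins N7 and N5 as drawn. The alkyne `[CH:4]#[C:9]Br` is bromoacetylene, two carbons joined by a triple bond. C9 carries the bromine and C4 carries the hydrogen.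

The labels pair the ends: the methyl-bearing nitrogen N6 meets the hydrogen-bearing carbon C4, and the aryl-bearing nitrogen N5 meets the bromine-bearing carbon C9. N6-N7 drops to a single bond. C4-C9 drops to a double bond.

What is new in the product `C[N:6]1[CH:4]=[C:9](Br)[N:5](c2cccc(F)c2)[N:7]1C` is a ring of five atoms, closed by N6-C4 and N5-C9, with three nitrogens in a row and a carbon-carbon double bond. Each nitrogen keeps its own group, C9 keeps its bromine and C4 its hydrogen, and the formal charges are gone as drawn.

The geometries come from B3LYP-D3(BJ)/def2-SVP; the barriers, electronic energies in the gas phase, count from the separated molecules. +3.6 kcal/mol: by so much this step's barrier moves from B3LYP-D3(BJ)/def2-SVP, 11.0 kcal/mol, to B3LYP-D3(BJ)/def2-TZVP, 14.6 kcal/mol. For that change the class's median is +5.2 kcal/mol over 255 steps computed alike; eight of ten lie between +3.7 kcal/mol and +6.3 kcal/mol; this step lies under the lower end of that span. What to allow for on a next step of this class computed alike: 1.5 kcal/mol around the barrier at B3LYP-D3(BJ)/def2-SVP with the class's median added, as in eight of ten or more of these steps. Held against this step: the sum, 16.2 kcal/mol, lies 1.6 kcal/mol from the barrier at B3LYP-D3(BJ)/def2-TZVP, 14.6 kcal/mol: outside the allowance.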